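Let us begin at the reactant end of the path, with the molecule as drawn, `COCC[C@@:8]1(F)[N:4]=[N:6]1`. Sketch it on your notepad and start with the small ring. C8, N4 and N6 form a three-membered ring, and inside that ring N4 and N6 are joined by a double bond. Each of the two nitrogens has one single bond to C8. Outside the ring, C8 carries a fluorine atom and a two-carbon chain that ends in a methoxy group.

Now read the whole step from left to right: `COCC[C@@:8]1(F)[N:4]=[N:6]1>>COCC[C:8]F.[N:4]#[N:6]`. The step drawn here, read from left to right, is a loss of dinitrogen from a diazirine to a carbene. Compare the two sides of that arrow with me. On the right you find `[N:4]#[N:6]`, which holds N4 and N6 and nothing else, and `COCC[C:8]F`, in which C8 keeps the fluorine atom and the chain. C8-N4 breaks and C8-N6 breaks, both in the same step, and the ring is gone. C8 ends up with two bonds where it had four. The chain and its methoxy group stand the same on both sides of the arrow.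

You have now seen what the atoms have to do, and the path can tell us where and at what price. For that we need our terms. Energies are given in electronic energy at B3LYP-D3(BJ)/def2-SVP in the gas phase and a barrier is counted from the minimum at the reactant end of the path, unless something else is named. By bond order is meant the Wiberg bond order in the IAO basis, by charge the IAO charge.

Where on the path does the transition state lie? The transition state lies at 33% of the stretch of the path in which the bonds change. Write C8-N4 and C8-N6 next to your sketch and look at these two bonds at that saddle point. The point at 33% of the stretch of the path in which the bonds change has an electronic energy at B3LYP-D3(BJ)/def2-SVP in the gas phase of 35.0 kcal/mol above the minimum at the reactant end of the path, with 1.72 Å for C8-N4 (bond order 0.68), 2.03 Å for C8-N6 (0.54).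

How high is the barrier? The step has a barrier that comes to 35.0 kcal/mol in electronic energy above the minimum at the reactant end of the path at B3LYP-D3(BJ)/def2-SVP in the gas phase, and beside it stands a barrier that comes to 36.4 kcal/mol in electronic energy above the minimum at the reactant end of the path at ωB97M-V/def2-TZVP//B3LYP-D3(BJ)/def2-SVP in the gas phase.

How far have the two breaking bonds come at the saddle point? The two breaking bonds have made 37% of their change in bond order at the transition state, on average: by that measure (under 40% early, over 60% late) it is early; where it lies on the way, in per cent of the stretch, is another measure. The path has a single stage.

Now take C8-N4 and C8-N6 again, on the other side of the saddle point. The point at 98% of the stretch of the path in which the bonds change has an electronic energy at B3LYP-D3(BJ)/def2-SVP in the gas phase of 16.5 kcal/mol above the minimum at the reactant end of the path, with 2.53 Å for C8-N4 (bond order 0.06), 2.77 Å for C8-N6 (0.04).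

From the point at 98% of that stretch the energy has 4.4 kcal/mol yet to fall to the minimum at the product end of the path. For the whole step, the calculation finds a reaction energy that comes to 12.1 kcal/mol in electronic energy between the minima at the two ends of the path at B3LYP-D3(BJ)/def2-SVP in the gas phase.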